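`C[C:4](=O)[O:8]/[CH:1]=[CH:5]\[CH:3]=[N:2]\Cc1ccccc1`

An acetyl group sits on O8, with C4 as its carbonyl carbon, and a benzyl group sits on N2. Drawn with labels on the reacting atoms, the step is `C[C:4](=O)[O:8]/[CH:1]=[CH:5]\[CH:3]=[N:2]\Cc1ccccc1>>C[C:4](=O)[N:2](Cc1ccccc1)/[CH:3]=[CH:5]\[CH:1]=[O:8]`. The step drawn here, read from left to right, is a 1,5-shift of an acyl group from oxygen to nitrogen.

The reactant is a neutral open chain, with an enol ester at one end and an imine at the other. O8 is the ester oxygen, bonded to C4 and to C1. C4 also carries a methyl group and a carbonyl oxygen, and neither of those two bonds changes in this step. C1 bears one hydrogen and is double-bonded to C5, with O8 and C3 cis across that double bond. C5 bears one hydrogen and is single-bonded to C3. C3 bears one hydrogen and is double-bonded to N2. N2 has no hydrogen, and its benzyl carbon stands trans to C5 across the double bond to C3. The chain from O8 through C1, C5 and C3 to N2 has five atoms, and the acetyl group sits at one end of it.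

Six bonds change: one forms, one breaks, and four change order. N2-C4 forms. O8-C4 breaks. C3-C5 rises to a double bond, and C1-O8 rises to a double bond. N2-C3 drops to a single bond, and C5-C1 drops to a single bond. New in the product are an amide at N2, which now bears C4, C3 and the benzyl group, and an aldehyde at C1, where O8 now bears C1 alone.

Barriers from the reactant at its lowest located minimum, in electronic energy, in the gas phase, on geometries optimised at B3LYP-D3(BJ)/def2-SVP. From B3LYP-D3(BJ)/def2-SVP to ωB97M-V/def2-TZVP this step's barrier goes from 11.0 kcal/mol to 14.1 kcal/mol: by +3.1 kcal/mol. The class's own record, 64 steps computed alike: a median move of +2.3 kcal/mol, eight of ten from +1.1 kcal/mol to +3.1 kcal/mol: this step lies at the upper edge of that span. In eight of ten or more of these steps the class's median, added to the barrier at B3LYP-D3(BJ)/def2-SVP, gave the barrier at ωB97M-V/def2-TZVP to within 1.2 kcal/mol: on a next step of the class computed alike allow for that much. Tried on this step: 13.3 kcal/mol expected, 14.1 kcal/mol found at ωB97M-V/def2-TZVP: off by 0.8 kcal/mol, inside the allowance.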